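Start at the reactant end of the path, before any bond has started to change. Two molecules stand on the left of the drawing and one ring on the right: `O=[C:6]=[C:7](F)F.Cl[C:3]#[CH:9]>>O=[C:6]1[C:7](F)(F)[C:3](Cl)=[CH:9]1`. As drawn, from left to right, this step is a [2+2] cycloaddition of a ketene with an alkyne to a cyclobutenone.

When I read a drawing like this, I look at what sits on the carbons that react. Take the ketene. An oxygen is double-bonded to C6, and C6 is double-bonded to C7. C6 carries nothing beyond those two atoms. C7 carries two fluorines and no hydrogen. The alkyne is the plainer partner, a triple bond between C9 and C3 with a different atom on each end: C3 carries a chlorine, C9 a hydrogen. Neither molecule has a ring yet. That makes three halogens and one hydrogen on the four carbons, along with the oxygen on C6.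

Now the bonds that have to change. Two bonds form. The new bond C7-C3 joins the fluorine-bearing carbon of the ketene to the chlorine-bearing carbon of the alkyne. The new bond C6-C9 joins the carbon that carries the oxygen to the carbon that carries the hydrogen. No bond is drawn as breaking, and all the atoms of both molecules end up in the one product. Among the bonds already there, C7-C6 drops to a single bond. C9-C3 is drawn triple in the alkyne and double in the product. The bond from C6 to its oxygen is drawn double on both sides of the arrow.

The drawn product has a ring of four atoms, running C6, C7, C3, C9 and closing back on C6. Each carbon keeps what it brought. C6 is now a ketone carbon bonded to C7 and C9. C7 still has both fluorines and stands between that ketone carbon and C3. The ring double bond lies between C3, with its chlorine, and C9, with its hydrogen. The two halogen-bearing carbons are now bonded to each other, and the hydrogen-bearing carbon stands next to the ketone carbon.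

Counted from the complex of the two partners, the energies are electronic, at B3LYP-D3(BJ)/def2-SVP in the gas phase; how far a bond has come is measured by the share made of its change in Wiberg bond order from end to end of the path. The step has a barrier of 8.8 kcal/mol and a reaction energy of -74.4 kcal/mol. The saddle point has C7-C3 at 2.90 Å (bond order 0.08) and C6-C9 at 1.96 Å (bond order 0.36). At the saddle point the two forming bonds have come 21% of their way on the mean; its class, 54 steps computed alike, has a median of 36%, with eight of ten from 22% to 46%: this step lies at the lower edge of that span, within a point of its end. Cut in two at their median reaction energy, -40.7 kcal/mol, these steps part so: the more downhill half has its saddle points at a median of 29%, the other half at 44%: in this class the bonds have come less far at the saddle points of the more downhill steps; this step is of the more downhill half. From class to class: of the 167 classes computed alike, the third whose median reaction energies are the most downhill (-107.9 kcal/mol to -35.0 kcal/mol) has its classes' saddle points at a median of 26%, the middle third 39%, the third at the uphill end (-7.8 kcal/mol to +38.4 kcal/mol) 51%; this step's class, at -40.7 kcal/mol, is of the first third; for related steps textbooks know this direction, the more downhill the earlier the saddle point, as the Hammond postulate. In 0 of every 100 steps of this step's class the bond that stands in C7-C3's place is further along at the saddle point than the one in C6-C9's, in 98 the other way round; in 2 the two are level or no call can be made; in this step C6-C9 is the further along. Eight of ten or more of the steps of this step's class keep within 14 points of its median; allow for as much on a next step of the class; less far the more downhill that next step is.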